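As drawn, the pentafluorophenyl member is `C[C:6]1=[C:9](c2c(F)c(F)c(F)c(F)c2F)[CH2:7][O:2][S@:3](=O)[CH2:5]1>>C[C:6]([C:9](c1c(F)c(F)c(F)c(F)c1F)=[CH2:7])=[CH2:5].O=[S:3]=[O:2]`. The 3-nitrophenyl member `C[C:6]1=[C:9](c2cccc([N+](=O)[O-])c2)[CH2:7][O:2][S@:3](=O)[CH2:5]1` differs from `C[C:6]1=[C:9](c2c(F)c(F)c(F)c(F)c2F)[CH2:7][O:2][S@:3](=O)[CH2:5]1` in the group on C9 and in nothing else. Each reactant has a six-membered ring made of C5, C6, C9, C7, O2 and S3, with a methyl group on C6 and the aryl group on C9. Two bonds break, C5-S3 and C7-O2. C5-C6 rises to a double bond, C9-C7 rises to a double bond, O2-S3 rises to a double bond, and C6-C9 drops to a single bond. C9 is bonded to C7, so the varied group stands next to an atom that loses a bond.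

The forecaster reasoned that sulfur dioxide would depart as the electron-poor partner. It reasoned that the developing diene would donate into that fragment. The forecaster expected any withdrawing aryl on C9 to work against this donation and raise the barrier. It judged the pentafluorophenyl group to be the stronger withdrawer of the two. An aryl ring lying close to the plane of the emerging diene should lower the barrier by conjugation. The forecaster thought the 3-nitrophenyl ring could approach that plane. The forecaster expected the two ortho fluorines to twist the pentafluorophenyl ring out of it. The forecaster concluded that the 3-nitrophenyl member would have the lower barrier. It guessed a size for that gap as well.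

Energies are given in electronic energy at ωB97M-V/def2-TZVP//B3LYP-D3(BJ)/def2-SVP in the gas phase, unless something else is named, and a barrier is counted from the reactant at its lowest located minimum. The blind forecast that the 3-nitrophenyl member would have the lower barrier holds: the barrier in electronic energy above the reactant at its lowest located minimum at ωB97M-V/def2-TZVP//B3LYP-D3(BJ)/def2-SVP in the gas phase for the 3-nitrophenyl member, 22.7 kcal/mol, is lower than that for the pentafluorophenyl member, 24.9 kcal/mol. On the size of the gap, the blind forecast of 1.5 kcal/mol for the gap by which the 3-nitrophenyl member would lie below the other, both barriers taken in electronic energy above the reactant at its lowest located minimum at ωB97M-V/def2-TZVP//B3LYP-D3(BJ)/def2-SVP in the gas phase, came out 0.7 kcal/mol too small, which counts as a hit. Set as one difference between the members, the barrier in electronic energy above the reactant at its lowest located minimum at ωB97M-V/def2-TZVP//B3LYP-D3(BJ)/def2-SVP in the gas phase of the pentafluorophenyl member lies 2.2 kcal/mol above that of the 3-nitrophenyl member.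

The aryl group stands next to C7. The bond to ask about next is C7-O2. Turning to the transition states, C7-O2 at the transition state of the pentafluorophenyl member, 1.95 Å, is shorter than that bond at the transition state of the 3-nitrophenyl member, 2.00 Å. The other bond that breaks is C5-S3, and C5-S3 at the transition state of the pentafluorophenyl member, 2.27 Å, is longer than that bond at the transition state of the 3-nitrophenyl member, 2.22 Å. Bond orders are Wiberg bond orders in the IAO basis, at B3LYP-D3(BJ)/def2-SVP. The two members are about the same in the share of its change in bond order that C5-S3 has made and the share of its change in bond order that C7-O2 has made, all at the transition state. The transition state is central in both members.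

At the end of the step stand the diene `C=C(C)C(=C)c1c(F)c(F)c(F)c(F)c1F` or its 3-nitrophenyl counterpart `C=C(C)C(=C)c1cccc([N+](=O)[O-])c1`, each with `O=S=O`. For these two ends, the reaction energy in electronic energy between the separate, relaxed molecules of the two sides at ωB97M-V/def2-TZVP//B3LYP-D3(BJ)/def2-SVP in the gas phase for the 3-nitrophenyl member, 10.0 kcal/mol, and that for the pentafluorophenyl member, 10.6 kcal/mol, are about the same. Back at the barriers, the barrier in electronic energy above the reactant at its lowest located minimum at B3LYP-D3(BJ)/def2-SVP in the gas phase for the 3-nitrophenyl member, 17.6 kcal/mol, is lower than that for the pentafluorophenyl member, 20.5 kcal/mol.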